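`C[c:4]1[n:1][n:7][cH:10][n:3][n:9]1.C1CC1[CH:5]=[CH2:2]>>C[C@@:4]12[N:1]=[N:7][C@@H:10]([N:3]=[N:9]1)[CH2:2][C@H:5]2C1CC1`

`C[c:4]1[n:1][n:7][cH:10][n:3][n:9]1.CC(C)O[CH:5]=[CH2:2]>>CC(C)O[C@H:5]1[C@@:4]2(C)[N:1]=[N:7][C@H:10]([N:3]=[N:9]2)[CH2:2]1`

Read from left to right, both reactions drawn here are of one class: each is a Diels-Alder reaction of an azine with an alkene or allene.

Both the cyclopropyl member and the isopropoxy member start from one azine, a methyl tetrazine: a six-membered ring of four nitrogens and two carbons, running C4, N1, N7, C10, N3, N9, with the methyl group on C4 and a hydrogen on C10. Each member brings an alkene whose double bond joins C5 and C2, and C2 is a methylene end. Two bonds form in each reaction, C4-C5 and C10-C2, and no bond breaks. C5-C2 drops to a single bond. C4-N1, C4-N9, N7-C10 and N3-C10 each drop to a single bond, and N1-N7 and N9-N3 each rise to a double bond. The one group that is changed sits on C5, a reacting atom that takes up the new bond to C4. In the cyclopropyl member this group is a three-membered carbon ring, attached to C5 through one ring carbon; in the isopropoxy member it is an isopropyl group attached to C5 through oxygen. Each product is a bicycle in which three two-atom bridges, N1-N7, N9-N3 and C5-C2, link the bridgehead carbons C4 and C10, with the methyl group on C4 and the changed group on C5.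

No lower barrier is named where the two lie within 1.0 kcal/mol; the zero of both barriers is the separated molecules; both media use one set of geometries, optimised in the gas phase; the kind of energy and the level stay the same throughout: electronic energy, at B3LYP-D3(BJ)/def2-SVP.

For the cyclopropyl member the barrier in the gas phase is 10.0 kcal/mol, for the isopropoxy member it is 7.3 kcal/mol: the two lie 2.7 kcal/mol apart, and the isopropoxy member has the lower barrier.

The cyclopropyl member's barrier stands at 9.6 kcal/mol and the isopropoxy member's at 6.9 kcal/mol in a conductor-like polarizable continuum model of toluene; the isopropoxy member's is the lower by 2.7 kcal/mol.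

The cyclopropyl member's barrier moves by -0.4 kcal/mol from the gas phase to the conductor-like model of toluene, the isopropoxy member's by -0.4 kcal/mol: taken as the isopropoxy member's barrier less the cyclopropyl member's, the gap is -2.7 kcal/mol before the change and after, the same to the tenth.

With 406 pairs of 314 reactions of this class counted, by size, the median move is 0.5 kcal/mol for a barrier and 0.3 kcal/mol for a gap, and eight gaps of ten move by 0.7 kcal/mol or less; of the 254 pairs whose gap is called in the gas phase, the order in the conductor-like model of toluene is the same in 222, the reverse in none and too close to call in 32; the count takes in this pair too.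

If a further pair of this class is in question, carry the gap over from the gas phase to the conductor-like model of toluene unchanged and allow 0.7 kcal/mol, which covers eight cases of ten; against a gap's 0.3 kcal/mol, a barrier's own median move is 0.5 kcal/mol: more, but not twice as much; the 0.7 kcal/mol comes from the spread of the gaps' moves and says nothing of the error of the continuum model.

The gap of this pair moves by 0.0 kcal/mol, which lies within the 0.7 kcal/mol that covers eight cases of ten; the pair's order holds: the isopropoxy member has the lower barrier in the gas phase and in the conductor-like model of toluene.

How often such an estimate holds was counted on some computed cases of the class; for further cases it may hold less often.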